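What barrier, what lengths for the two forming bonds and what kind of transition state does this step have, and how does a forecast from the structures alone compare? The forecaster could see the structures and the bonds that change, and it could see no number from the calculation. The reaction as drawn is `COC(=O)[c:6]1[cH:1][cH:9]o[cH:3]1.FC(F)[CH:4]=[O:8]>>COC(=O)[C:6]1=[CH:1][C@@H:9]2O[C@H:3]1[O:8][C@H:4]2C(F)F`. As drawn, from left to right, this step is a hetero-Diels-Alder reaction of a diene with a heterodienophile. Partner A is `COC(=O)[c:6]1[cH:1][cH:9]o[cH:3]1`, which bears C1, C3, C6 and C9, and partner B is `[O:8]=[CH:4]C(F)F`, which bears C4 and O8.

In partner A the ring has five atoms: C3 and C9 each carry the ring oxygen, C1 joins C9 to C6, and the ester group stands on C6, next to C3. In partner B, C4 carries the difluoromethyl group and is double-bonded to O8. Two bonds form, C9-C4 and C3-O8. In the drawn product C1-C6 rises to a double bond, while C9-C1, C6-C3 and C4-O8 each drop to a single bond.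

The forecaster reasoned that the ester group would withdraw density most strongly from C3. It reasoned that C9 would stay the more nucleophilic terminus. The forecaster thought that the difluoromethyl group would make C4 a strongly electrophilic carbon, and that O8 would remain a weak partner. It expected C9-C4 to be short at the transition state and C3-O8 to be considerably longer.

On the barrier, the forecaster reasoned that the ring of partner A would have to give up its special stabilisation. It reasoned that the ester group would deactivate the diene. The forecaster thought that a carbonyl would be a poor dienophile in spite of the fluorines. It expected the match between C4 and C9 to offset this somewhat. It also expected the ring to need considerable distortion, and it expected one bond to stay long. The forecaster concluded that the transition state would be central overall.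

Now the answer from the calculation. The path runs in one stage. The saddle point on it has a single imaginary frequency of 492i cm-1. For the energies, the setting, unless another is named: electronic energy, ωB97M-V/def2-TZVP//B3LYP-D3(BJ)/def2-SVP, the gas phase, with a barrier measured from the separated molecules. The deformation has its price: the electronic distortion energy of partner B at B3LYP-D3(BJ)/def2-SVP in the gas phase, 18.9 kcal/mol, is smaller than that of partner A, 26.8 kcal/mol. Against that price stands an electronic interaction energy of -29.0 kcal/mol between the two distorted partners at the transition state at B3LYP-D3(BJ)/def2-SVP in the gas phase. One figure for the climb is a 16.8 kcal/mol barrier above the separated molecules, in electronic energy at B3LYP-D3(BJ)/def2-SVP in the gas phase. The barrier asked about is an 18.8 kcal/mol barrier above the separated molecules, in electronic energy at ωB97M-V/def2-TZVP//B3LYP-D3(BJ)/def2-SVP in the gas phase. The blind forecast of 27.0 kcal/mol for the barrier in electronic energy above the separated molecules at ωB97M-V/def2-TZVP//B3LYP-D3(BJ)/def2-SVP in the gas phase lies 8.2 kcal/mol over the calculated value. Across the whole step the calculation has a -4.3 kcal/mol reaction energy between the separate, relaxed molecules of the two sides, in electronic energy at ωB97M-V/def2-TZVP//B3LYP-D3(BJ)/def2-SVP in the gas phase.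

Next come the forming bonds. The optimised saddle point has C9-C4 measuring 1.88 Å at the transition state. The forecast of 2.02 Å for C9-C4 is 0.14 Å longer than the calculated value and counts as a hit. The same structure has C3-O8 measuring 2.01 Å. The forecast of 2.35 Å for C3-O8 is 0.34 Å longer than the calculated value. The finished product has C9-C4 measuring 1.57 Å at the product end of the path and C3-O8 measuring 1.45 Å.

How far have the bonds come at the saddle point? Bond orders are Wiberg bond orders in the IAO basis and charges are IAO charges, at B3LYP-D3(BJ)/def2-SVP. In the ring of partner A the structure has a C1-C6 bond order of 1.54 at the transition state, a C9-C1 bond order of 1.21 and a C6-C3 bond order of 1.21. The carbonyl of partner B has a C4-O8 bond order of 1.35. Of the forming bonds, the bond order of C9-C4 at the transition state, 0.57, is larger than that of C3-O8, 0.37. C9-C4 has covered 61% of the way to its product bond order at the transition state, and C3-O8 has covered 40% of the way to its product bond order. On average the two forming bonds stand at 50% of their change in bond order. The step has a synchronicity of 0.80 at the transition state. The blind forecast that the transition state would be central holds: the saddle point is central.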